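Notes to self, reading the drawing before anything else: `[cH:6]1[cH:2][n:1][n:9][cH:8][n:7]1.CC(C)C[CH:4]=[CH2:11]>>CC(C)C[C@@H:4]1[C@H:2]2[CH:6]=[N:7][C@H:8]([N:9]=[N:1]2)[CH2:11]1`. On the reacting carbons, C2 and C8 of the ring each bear one hydrogen and no other group, C4 bears one hydrogen and an isobutyl group, and C11 is a plain methylene end. Next door, C2 has N1 and C6 as its ring neighbours, and C6 carries one hydrogen. C8 stands between two ring nitrogens, N9 and N7. The isobutyl group joins C4 through its own methylene carbon. The branching carbon with its two methyl groups lies one atom beyond that.

The step drawn here, read from left to right, is a Diels-Alder reaction of an azine with an alkene.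

Now the partners one at a time. The azine `[cH:6]1[cH:2][n:1][n:9][cH:8][n:7]1` is a six-membered ring of three carbons and three nitrogens. N1 and N9 are bonded to each other, and N7 is the third nitrogen, linked to C6 and C8. C2 and C8 share no direct bond: N1 and N9 lie between them along one side of the ring, C6 and N7 along the other. The alkene `[CH2:11]=[CH:4]CC(C)C` has its double bond at the end of the chain, between C4 and C11.

Two new bonds form, C2-C4 and C8-C11. That pairing is fixed by the labels: the carbon with the isobutyl group ends up on C2, and the methylene end ends up on C8, the ring carbon with two nitrogen neighbours. Nothing breaks outright as drawn; the remaining changes are changes of bond order. C4-C11 drops to a single bond. Inside the ring, C2-N1, N9-C8, C6-C2 and C8-N7 each drop to a single bond, while N1-N9 and C6-N7 each rise to a double bond.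

The product `CC(C)C[C@H:4]1[CH2:11][C@@H:8]2[N:7]=[CH:6][C@H:2]1[N:1]=[N:9]2` is bicyclic, with C2 and C8 as its bridgeheads, each still bearing its one hydrogen. Three bridges of two atoms each link them: N1 and N9 joined by a double bond, C6 and N7 joined by a double bond, and C4 and C11 joined by a single bond. C4 keeps its isobutyl group and its hydrogen, and C11 is now a ring methylene.

At B3LYP-D3(BJ)/def2-SVP in the gas phase: electronic energies, counted from the complex of the two partners; a bond's progress is the share made of its change in Wiberg bond order between the path's two ends. The step has a barrier of 21.3 kcal/mol and a reaction energy of -9.3 kcal/mol. The saddle point in numbers: C2-C4 2.19 Å (bond order 0.37) and C8-C11 2.08 Å (bond order 0.43). There the two forming bonds have come 42% of their way on the mean; in its class, 210 steps computed alike, the median is 42% and eight of ten lie between 39% and 44%: this step lies inside that span. Cut in two at their median reaction energy, -7.0 kcal/mol, these steps part so: the more downhill half has its saddle points at a median of 41%, the other half at 43%: in this class the bonds have come less far at the saddle points of the more downhill steps; this step is of the more downhill half. Taken class by class, 87 classes computed alike: the classes' saddle points lie at a median of 27% in the third with the most downhill median reaction energies (-107.9 kcal/mol to -31.5 kcal/mol), 39% in the middle third, 51% in the third at the uphill end (-9.5 kcal/mol to +39.7 kcal/mol); this step's class, at -7.0 kcal/mol, belongs to the last third; for related steps textbooks know this direction, the more downhill the earlier the saddle point, as the Hammond postulate. Eight of ten or more of the steps of this step's class keep within 3 points of its median; allow for as much on a next step of the class; less far the more downhill that next step is. At the more reliable ωB97M-V/def2-TZVP the median reaction energy for this step's class would be about -13 kcal/mol in place of -7.0 kcal/mol.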